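`N#Cc1ccc([C:9]2=[CH:4][CH2:5][CH:2]=[CH:1][CH2:6]2)cc1`

Note to self, straight from the drawing. A phenyl ring carrying a cyano group sits on C9, which stands right next to the reacting carbon C6: `N#Cc1ccc([C:9]2=[CH:4][CH2:5][CH:2]=[CH:1][CH2:6]2)cc1>>N#Cc1ccc(-[c:9]2[cH:4][cH:5][cH:2][cH:1][cH:6]2)cc1.[H][H]`.

The step drawn here, read from left to right, is a loss of dihydrogen from a cyclohexa-1,4-diene to an arene.

The reactant is one neutral molecule made of two six-membered carbon rings, linked by the single bond from C9 to the cyanophenyl ring. The cyano group stands para to that link. No atom of the cyanophenyl group has a label, and none of its bonds changes as drawn. The labelled ring has two drawn double bonds, C4-C9 and C1-C2. Two methylene carbons separate them, opposite each other in the ring: C5 lies between C4 and C2 and bears H5 plus one unnamed hydrogen, and C6 lies between C9 and C1 and bears H6 plus one unnamed hydrogen. C4, C2 and C1 bear one hydrogen each. C9 bears no hydrogen, only the cyanophenyl group.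

Two bonds break: H5-C5 and C6-H6. One bond forms: H5-H6, which makes dihydrogen, the second product. No carbon-carbon bond breaks or forms, so the ring skeleton stays as drawn. Four ring bonds gain double-bond character: C5-C4, C5-C2, C9-C6 and C6-C1. C4-C9 and C1-C2 become bonds of the new benzene ring as well. That ring is what is new in the product, a biaryl with the cyano group still in place, and C5 and C6 now bear one hydrogen each.

Barriers from the reactant at its lowest located minimum, in electronic energy, in the gas phase, on geometries optimised at B3LYP-D3(BJ)/def2-SVP.

This step's barrier is 46.3 kcal/mol at B3LYP-D3(BJ)/def2-SVP and 49.4 kcal/mol at ωB97M-V/def2-TZVP: it moves by +3.1 kcal/mol.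

Over 73 steps of the class, computed alike, that change has a median of +3.6 kcal/mol; its middle eight tenths run from +3.2 kcal/mol to +4.0 kcal/mol: this step lies under the lower end of that span.

For a next step of this class computed alike: add the class's median to the barrier at B3LYP-D3(BJ)/def2-SVP and allow for 0.4 kcal/mol: in eight of ten or more of these steps the sum lay that near the barrier at ωB97M-V/def2-TZVP.

This step's own sum, 49.9 kcal/mol, misses its barrier at ωB97M-V/def2-TZVP by 0.5 kcal/mol: more than the allowance; without the median added the miss is 3.1 kcal/mol; this step is one of the 73 steps counted.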